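Exam question: in the step `[H]/N=[C:8](\C)[C:5](=[C:2]=C)[C-:4]=[NH2+:1]>>[H]/N=[C:8](\C)[C:4](=[C:5]=[C:2]=C)[NH2:1]`, what changes between the labelled atoms, how far is the barrier corrected, and what margin belongs to a further step of the class?

What changes in this step is this: a carbon-carbon bond forms, a carbon-carbon bond breaks, a carbon-carbon single bond becomes a double bond and a carbon-nitrogen double bond becomes a single bond; the class of this step holds steps that start from one molecule, taken from a public data set and computed anew, that share one pattern of such changes with it. The class takes in which changing bonds share an atom and leaves out all else in a structure; in size the members go up to 9 non-hydrogen atoms.

C8 carries a methyl group and a double bond to an imine nitrogen with one hydrogen, and its remaining bond runs to C5. C5 is the branch point of the reactant: besides C8 it holds C4 by a single bond and C2 by a double bond, and C2 continues by another double bond to a methylene end. C4 carries the formal negative charge and no hydrogen; its double bond goes to N1, which bears two hydrogens and the formal positive charge. The two formal charges stand on neighbouring atoms. C8 changes its partner from C5 to C4: C4-C8 forms and C8-C5 breaks in the same step. At the saddle point C4, C5 and C8 form a ring of three atoms, with N1 and C2 outside it. C4-N1 drops to a single bond and C4-C5 rises to a double bond. Neutral as drawn, the product has a chain of three cumulated double bonds running from C4 through C5 and C2 to the methylene end; C4 now bears C8 and the amino group of N1, and C5 stands between two double bonds.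

Measured from the minimum at the reactant end of the path, the two barriers share one level, B3LYP-D3(BJ)/def2-SVP in the gas phase, which also gave geometries and harmonic frequencies; in this class one molecule passes through the saddle point. No vibration is ever at rest; what all of them keep at absolute zero is the zero-point energy, and its change enters the barrier. This step has an electronic barrier of 35.4 kcal/mol; with zero-point energy it stands at 33.3 kcal/mol: a correction of -2.1 kcal/mol. 114 steps of the class are counted: their median correction is -1.7 kcal/mol, and four of five run from -2.2 kcal/mol to -1.3 kcal/mol; this step's correction lies inside that range. A margin of 0.5 kcal/mol around the electronic barrier less 1.7 kcal/mol took in at least four in five of these steps: keep it for a further step. Applied here the rule yields 33.7 kcal/mol, the calculation 33.3 kcal/mol; that leaves 0.4 kcal/mol, which is inside the margin.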